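Student: From the drawn structures alone, how high a barrier and what kind of transition state does one arrive at for this allyl shift, and what does the calculation give?

Tutor: On seeing the structures, the forecaster thought of a shift in which six atoms take part in a cycle. Let me lay out those structures before going on. The starting compound is `N#Cc1ccc([C:7]([S:6][CH2:3][CH:8]=[CH2:4])=[CH2:1])cc1` and it becomes `N#Cc1ccc([C:7](=[S:6])[CH2:1][CH2:4][CH:8]=[CH2:3])cc1`. Sulfur S6 is bonded to C7, which carries the ring with the cyano group and is doubly bonded to the methylene end C1. On its other side S6 is bonded to the allyl carbon C3, which leads through C8 to the terminal carbon C4. In the step, S6-C3 breaks and C1-C4 forms. C7-S6 rises to a double bond, and C3-C8 rises to a double bond as well. C1-C7 drops to a single bond, and C8-C4 drops to a single bond. The reacting atoms form a ring of six at the transition state, in a chair shape.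

Now the reasoning from the structures alone. The forecaster reasoned that sulfur makes long and weak bonds to carbon, so that the shift should be easier than that of the oxygen analogue. It expected the barrier to lie below that of the oxygen case. The forecaster thought that the aryl group with its cyano substituent would change the driving force only slightly, and it thought that this group could ease the cleavage somewhat. The breaking bond was expected to be stretched beyond a normal single bond at the saddle point. The new carbon-carbon bond was expected to be still long there. As to position, the forecaster judged that the structure would sit midway between the two ends of the path.

We can now go through the calculation, geometry before energy. For the carbon-carbon contact the optimised saddle point has a C1-C4 distance of 2.08 Å at the transition state, and the same contact ends as a C1-C4 distance of 1.55 Å at the product end of the path. On that contact, the blind forecast of 2.35 Å for C1-C4 at the transition state is 0.27 Å longer than the calculated value. The sulfur side begins with an S6-C3 distance of 1.85 Å at the reactant end of the path, and the saddle point shows an S6-C3 distance of 2.26 Å at the transition state. The forecast of 2.45 Å for S6-C3 is 0.19 Å longer than the calculated value.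

How far along are the bonds at that point? A word on definitions is needed here: charges are IAO charges and bond orders are Wiberg bond orders in the IAO basis, at B3LYP-D3(BJ)/def2-SVP. In these terms the calculation finds C1-C4 with a bond order of 0.46 at the transition state and S6-C3 with a bond order of 0.51. The four bonds of the frame stand between single and double: C7-S6 with a bond order of 1.32, C3-C8 with a bond order of 1.41 and C1-C7 with a bond order of 1.42 are joined by C8-C4 with a bond order of 1.44. Expressed as progress, the two forming and breaking bonds have made 47% of their change in bond order on average, and along the path the bonds change in one stage. Regarding where the saddle point sits on the path, the blind forecast that the transition state would be central holds: this is a central transition state.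

That leaves the energies, and a convention comes with them: what follows is electronic energy at ωB97M-V/def2-TZVP on geometries from B3LYP-D3(BJ)/def2-SVP in the gas phase wherever nothing else is named, with each barrier counted from the minimum at the reactant end of the path. Between the two ends the computed result is a reaction energy of -1.7 kcal/mol in electronic energy between the minima at the two ends of the path at ωB97M-V/def2-TZVP//B3LYP-D3(BJ)/def2-SVP in the gas phase. The climb to the chair saddle point is a barrier in electronic energy above the minimum at the reactant end of the path at ωB97M-V/def2-TZVP//B3LYP-D3(BJ)/def2-SVP in the gas phase that comes to 25.5 kcal/mol. For this height, the blind forecast of 22.0 kcal/mol for the barrier in electronic energy above the minimum at the reactant end of the path at ωB97M-V/def2-TZVP//B3LYP-D3(BJ)/def2-SVP in the gas phase lies 3.5 kcal/mol under the calculated value.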